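In `c1coc(-[c:8]2[cH:3]cc[c:11]([O:4][CH2:1][CH:6]=[CH2:9])[cH:7]2)n1>>C1=C[CH:3]=[C:8](c2ncco2)[C@H:7]([CH2:9][CH:6]=[CH2:1])[C:11]1=[O:4]` the bond C7-C9 forms and the bond O4-C1 breaks. O4 stands on the ring atom C11, the three-carbon chain C1, C6, C9 hangs from O4, and C7 is the ring carbon between C11 and C8, which carries the five-membered ring with oxygen and nitrogen. Along the way C11-O4 rises to a double bond, C1-C6 rises to a double bond and C3-C8 rises to a double bond, while C6-C9, C7-C11 and C8-C7 each drop to a single bond.

As drawn, from left to right, this step is a Claisen-type [3,3]-sigmatropic rearrangement of an allyl vinyl or allyl aryl ether, sulfide or amine.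

The atoms O4, C1, C6, C9, C7 and C11 make up the ring of the transition state, and in the calculation its shape is a chair. How high is that saddle point? In which kind of energy is its height quoted, and from which zero is it counted?

Unless the sentence names something else, read every energy as electronic energy at ωB97M-V/def2-TZVP on geometries from B3LYP-D3(BJ)/def2-SVP in the gas phase and every barrier as measured from the reactant at its lowest located minimum. The step then carries a barrier of 38.6 kcal/mol at ωB97M-V/def2-TZVP//B3LYP-D3(BJ)/def2-SVP in the gas phase, in electronic energy, above the reactant at its lowest located minimum.

What does the zero-point energy of the vibrations do to that number? The step comes out with a barrier of 37.2 kcal/mol at ωB97M-V/def2-TZVP//B3LYP-D3(BJ)/def2-SVP in the gas phase, in electronic energy with zero-point energy, above the reactant at its lowest located minimum. At B3LYP-D3(BJ)/def2-SVP in the gas phase, electronic energy with zero-point energy in place of electronic energy lowers the barrier, counted from the reactant at its lowest located minimum, by 1.4 kcal/mol.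

And enthalpy? The calculation places the step at a barrier of 36.8 kcal/mol at ωB97M-V/def2-TZVP//B3LYP-D3(BJ)/def2-SVP in the gas phase, in enthalpy, above the reactant at its lowest located minimum. At B3LYP-D3(BJ)/def2-SVP in the gas phase, enthalpy in place of electronic energy lowers the barrier, counted from the reactant at its lowest located minimum, by 1.8 kcal/mol.

Free energy is the next kind, and its first form is the harmonic one. Here the step has a barrier of 38.5 kcal/mol at ωB97M-V/def2-TZVP//B3LYP-D3(BJ)/def2-SVP in the gas phase, in free energy (harmonic, 1 atm), above the reactant at its lowest located minimum. At B3LYP-D3(BJ)/def2-SVP in the gas phase, free energy (harmonic, 1 atm) in place of electronic energy moves the barrier, counted from the reactant at its lowest located minimum, by 0.1 kcal/mol: the two values count as about the same.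

How far does the treatment of the low modes reach? Handled after Grimme, they leave the step with a barrier of 37.9 kcal/mol at ωB97M-V/def2-TZVP//B3LYP-D3(BJ)/def2-SVP in the gas phase, in free energy (low modes after Grimme, 1 atm), above the reactant at its lowest located minimum. At B3LYP-D3(BJ)/def2-SVP in the gas phase, free energy (low modes after Grimme, 1 atm) in place of electronic energy moves the barrier, counted from the reactant at its lowest located minimum, by 0.7 kcal/mol: the two values count as about the same.

One choice remains inside the free energy. The standard state fixes the reference to which a free energy is referred: a set concentration for a dissolved species, a set pressure for a gas. Does that choice alter the barrier? In the harmonic treatment the step has a barrier of 38.5 kcal/mol at ωB97M-V/def2-TZVP//B3LYP-D3(BJ)/def2-SVP in the gas phase, in free energy (harmonic, 1 M), above the reactant at its lowest located minimum. With the low modes after Grimme it has a barrier of 37.9 kcal/mol at ωB97M-V/def2-TZVP//B3LYP-D3(BJ)/def2-SVP in the gas phase, in free energy (low modes after Grimme, 1 M), above the reactant at its lowest located minimum.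

From where is all this counted? One molecule reacts here, so no complex of two partners enters the count. The path, though, starts at a minimum of its own. From that starting point the step has a barrier of 37.7 kcal/mol at ωB97M-V/def2-TZVP//B3LYP-D3(BJ)/def2-SVP in the gas phase, in electronic energy, above the minimum at the reactant end of the path.

Where does the step lead? Its end is the ring ketone with C11-O4 as carbonyl and the allyl chain on C7. The path ends with a reaction energy of 9.3 kcal/mol at B3LYP-D3(BJ)/def2-SVP in the gas phase, in electronic energy, between the minima at the two ends of the path. The step has a reaction energy of 8.8 kcal/mol at ωB97M-V/def2-TZVP//B3LYP-D3(BJ)/def2-SVP in the gas phase, in electronic energy, between the minima at the two ends of the path.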